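What happens in the step `CS[C:9]1=[C:2](C)[C@H:10]2[O:5][C:6](=O)[C@:11]1(Cl)[CH:3]=[CH:7]2>>O=[C:6]=[O:5].CS[c:9]1[c:11](Cl)[cH:3][cH:7][cH:10][c:2]1C`, and how high is its barrier? In the reactant, C11 carries a chlorine atom and is bonded to C6, the carbonyl carbon, as well as to C9 and C3. C10 carries a hydrogen atom and is bonded to the ring oxygen O5, as well as to C2 and C7. Next to C11, C9 bears a methylthio group; next to C10, C2 bears a methyl group.

As drawn, from left to right, this step is a retro-Diels-Alder loss of carbon dioxide from the bicyclic adduct of a 2-pyrone and an alkyne.

C10 and C11 are the two bridgeheads of the reactant, joined by three bridges of two atoms each: C9 and C2 with a double bond between them, C3 and C7 with a double bond between them, and the ester bridge of O5 and C6. The bonds C11-C6 and C10-O5 break. O5 and C6 leave as carbon dioxide, in which O5-C6 rises to a double bond. The new ring is the benzene ring of C2, C3, C7, C9, C10 and C11, where each former bridgehead has three neighbours: C11 bears the chlorine atom and C10 its hydrogen atom.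

Both barriers are electronic energies in the gas phase, counted from the reactant at its lowest located minimum, on geometries from B3LYP-D3(BJ)/def2-SVP. This step's barrier is 15.3 kcal/mol at B3LYP-D3(BJ)/def2-SVP and 20.5 kcal/mol at ωB97M-V/def2-TZVP: it moves by +5.2 kcal/mol. The 357 steps of its class computed alike show +4.8 kcal/mol in the median for that change, eight of ten between +4.3 kcal/mol and +5.3 kcal/mol: this step lies inside that span. For a next step computed alike expect the barrier at ωB97M-V/def2-TZVP within 0.5 kcal/mol of its barrier at B3LYP-D3(BJ)/def2-SVP plus the class's median: in the class itself that held for eight of ten or more of the steps. If nothing is added, this step's barrier at B3LYP-D3(BJ)/def2-SVP is 5.2 kcal/mol off the one at ωB97M-V/def2-TZVP; the sum with the median, 20.1 kcal/mol, is 0.4 kcal/mol off, within the allowance. The 357 steps counted include this step.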